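The forecaster could see the drawn structures, the list of bonds that change, and the kind of number that was asked for; it could see no energy, no distance and no bond order from the calculation. What the structures show is this. The reactant `O[CH:7]1[NH:1][NH:6][CH2:2][CH:8]1O` is a saturated ring of five atoms, two adjacent nitrogens N1 and N6 and three carbons C2, C8 and C7, with a hydroxyl group on C7 and another on C8. Two ring bonds are cut: C7-C8 breaks, and C2-N6 breaks. That leaves a fragment of three atoms, `[H]/[N:6]=[NH+:1]/[CH-:7]O`, drawn with a positive formal charge on N1 and a negative one on C7, and a fragment of two carbons, `O[CH:8]=[CH2:2]`, which keeps the hydroxyl group of C8. The reacting atoms form a ring of five atoms at the transition state.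

From this the forecaster reasoned that the step is the reverse of a dipolar cycloaddition. It reasoned that two single bonds are given up for one new double bond in each fragment and a charge-separated species, so that the products should lie high above the ring. The two hydroxyl groups were expected to help somewhat, the one on C7 at the carbanionic end of the three-atom fragment and the one on C8 in the developing enol. The forecaster concluded that the transition state should come late on the path, with both breaking bonds stretched beyond normal single bonds. On the two distances, the forecaster argued that C7-C8 joins two hydroxyl-bearing carbons and that its cleavage would create the stabilized carbanion next to the cationic nitrogen. C7-C8 was therefore expected to be the longer of the two, and C2-N6 was expected to trail it slightly. The barrier was expected to amount to the energy cost of the reaction plus a small addition.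

The geometry comes before the energies. In the ring, the calculation gives a C7-C8 distance of 1.56 Å at the reactant end of the path and a C2-N6 distance of 1.46 Å. At the saddle point, which has a single imaginary frequency of 408i cm-1, the calculation gives a C7-C8 distance of 2.27 Å at the transition state. On this distance, the forecast of 2.25 Å for C7-C8 came out 0.02 Å too short, which counts as a hit. For the carbon-nitrogen bond the calculation gives a C2-N6 distance of 2.25 Å. On this second distance, the forecast of 2.15 Å for C2-N6 came out 0.10 Å too short, which counts as a hit.

How far the two bonds have come is a question for the bond orders, and here the charges are IAO charges and the bond orders are of Wiberg's kind, in the IAO basis, at B3LYP-D3(BJ)/def2-SVP. By the calculation, C7-C8 stands at 68% of its change in bond order at the transition state, and C2-N6 stands at 66% of its change in bond order. The motion along the imaginary mode is shared between them: of the stretching of the two breaking bonds in the imaginary mode, C7-C8 makes up 52%. The ring bonds that remain within the fragments, C7-N1, N1-N6 and C8-C2, are also part of the change, and the calculation gives a C7-N1 bond order of 1.31 at the transition state and a C8-C2 bond order of 1.55. As for the course of the path, along the path C7-C8 and C2-N6 change together. On the position of the saddle point, the blind forecast that the transition state would be late holds: this is a late transition state.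

The energies remain, and for them a convention is needed: what follows is electronic energy at ωB97M-V/def2-TZVP on geometries from B3LYP-D3(BJ)/def2-SVP in the gas phase wherever nothing else is named, with each barrier counted from the minimum at the reactant end of the path. Between ring and fragments the calculation gives a 40.4 kcal/mol reaction energy in electronic energy between the minima at the two ends of the path at ωB97M-V/def2-TZVP//B3LYP-D3(BJ)/def2-SVP in the gas phase. For the climb to the saddle point it gives a 62.6 kcal/mol barrier in electronic energy above the minimum at the reactant end of the path at ωB97M-V/def2-TZVP//B3LYP-D3(BJ)/def2-SVP in the gas phase. On the barrier, the blind forecast of 47.0 kcal/mol for the barrier in electronic energy above the minimum at the reactant end of the path at ωB97M-V/def2-TZVP//B3LYP-D3(BJ)/def2-SVP in the gas phase came out 15.6 kcal/mol too low.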